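Bonds to make and break in `CO[C:6]1=[CH:12][CH2:7][CH2:3][CH:10]=[C:13]1C.[CH:1]#[CH:8]>>CO[c:6]1[cH:12][cH:7][cH:3][cH:10][c:13]1C.[CH2:1]=[CH2:8]`: H7-C1 and H3-C8 form, H7-C7 and C3-H3 break. The step drawn here, read from left to right, is a transfer of two hydrogens from a cyclohexadiene to an alkyne, drawn as one step.

Reading the drawing: the ring of `CO[C:6]1=[CH:12][CH2:7][CH2:3][CH:10]=[C:13]1C` has six atoms, and C7 and C3 are its two neighbouring methylene carbons, each giving up one hydrogen. The drawn double bonds stand between C6 and C12 and between C10 and C13. The methoxy group sits on C6, the methyl group on C13. The hydrogens land on the two carbons of `[CH:1]#[CH:8]`, the former H7 on C1 and the former H3 on C8, and those carbons end up joined by a double bond in `C=C`. On the ring side, C7-C3, C7-C12 and C3-C10 each gain double-bond character on the way to `COc1ccccc1C`.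

Questions for later me: how high is the saddle point of this step? How far does that figure move when the same geometries go to another level? And where does the path end? One saddle point can carry several barrier numbers. I want each one tagged with what it is.

Convention for these notes: what follows is electronic energy at ωB97M-V/def2-TZVP on geometries from B3LYP-D3(BJ)/def2-SVP in the gas phase, with each barrier counted from the separated molecules, wherever nothing else is named. For the pair `COC1=CCCC=C1C` and `C#C`, the calculation gives a 34.5 kcal/mol barrier at ωB97M-V/def2-TZVP//B3LYP-D3(BJ)/def2-SVP in the gas phase, in electronic energy, above the separated molecules.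

Now the level. Same geometries, another functional or basis set: what happens to the number? One set of structures, the saddle point and the minima on both sides as optimised at B3LYP-D3(BJ)/def2-SVP, gives a barrier in electronic energy above the separated molecules in the gas phase of 23.5 kcal/mol at B3LYP-D3(BJ)/def2-SVP, 25.3 kcal/mol at B3LYP-D3(BJ)/6-31G(d), 27.2 kcal/mol at B3LYP-D3(BJ)/def2-TZVP and 34.5 kcal/mol at ωB97M-V/def2-TZVP. Two of those entries keep the functional of the geometries and swap the basis set. In one case, set against B3LYP-D3(BJ)/def2-SVP, B3LYP-D3(BJ)/6-31G(d)//B3LYP-D3(BJ)/def2-SVP raises the barrier, counted from the separated molecules, by 1.8 kcal/mol; both barriers are in electronic energy in the gas phase. In the other, set against B3LYP-D3(BJ)/def2-SVP, B3LYP-D3(BJ)/def2-TZVP//B3LYP-D3(BJ)/def2-SVP raises the barrier, counted from the separated molecules, by 3.7 kcal/mol; both barriers are in electronic energy in the gas phase. I note the shifts as they stand.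

Final question: where does the step lead? The step has a reaction energy of -54.4 kcal/mol at B3LYP-D3(BJ)/def2-SVP in the gas phase, in electronic energy, between the minima at the two ends of the path. The calculation finds a reaction energy of -48.9 kcal/mol at ωB97M-V/def2-TZVP//B3LYP-D3(BJ)/def2-SVP in the gas phase, in electronic energy, between the minima at the two ends of the path.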